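Question: describe the fragmentation `[H]/N=[CH:8]\[N:7](C)[C:1](=O)[CH:4](O)[CH3:9]>>O[CH:4]=[CH2:9].C[N:7]=[C:1]=O.N=[CH2:8]` from its drawn structures, its transition state and its energies.

Which bonds of one molecule have to change for it to give three, and how far has each of them come at the saddle point?

The reactant is `[H]/N=[CH:8]\[N:7](C)[C:1](=O)[CH:4](O)[CH3:9]`. N7 carries a methyl group and is bonded both to the carbonyl carbon C1 and to the imine carbon C8. C1 is bonded to C4, which carries a hydroxyl group and the methyl carbon C9, and H9 is one of the hydrogens on C9. The products are `O[CH:4]=[CH2:9]`, `C[N:7]=[C:1]=O` and `N=[CH2:8]`. Reading the two sides against each other gives the list of changes. C9-H9 breaks and C8-H9 forms, so the hydrogen stands on the imine carbon in the product. C4-C1 breaks and N7-C8 breaks, which leaves three fragments. C4-C9 rises to a double bond, and N7-C1 rises to a double bond. The reacting atoms H9, C9, C4, C1, N7 and C8 form a ring of six atoms at the transition state.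

Where does the hydrogen stand between its two carbons, and how stretched are the two breaking bonds of the skeleton? The calculation gives 1.20 Å for C8-H9 and 1.47 Å for C9-H9 and 1.80 Å for C4-C1 and 2.30 Å for N7-C8 at the transition state.

Lengths of different kinds of bond are hard to set against each other, and bond orders serve here; the charges are IAO charges and the bond orders are of Wiberg's kind, in the IAO basis, at B3LYP-D3(BJ)/def2-SVP on the data set's geometries. What remains of the two skeleton bonds? By the calculation, the bond order of N7-C8 at the transition state, 0.18, is smaller than that of C4-C1, 0.59. Taken as a share of each bond's own change, N7-C8 stands at 82% of its change in bond order at the transition state, while C4-C1 stands at 37% of its change in bond order. For the hydrogen transfer, C8-H9 stands at 68% of its change in bond order, and C9-H9 stands at 68% of its change in bond order. Set beside the carbon-carbon cleavage, at the transition state, C8-H9 is further along than C4-C1. The two bonds that gain double-bond character show, by the calculation, a C4-C9 bond order of 1.27 at the transition state and an N7-C1 bond order of 1.62. Which side does the saddle point look like? On average, the four forming and breaking bonds have made 64% of their change in bond order on average, and the saddle point is late.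

How high is the barrier, and how do the two sides compare? For what comes next, energies are given in electronic energy at B3LYP-D3/TZVP in the gas phase, unless something else is named, and a barrier is counted from the reactant as the data set optimised it on its own. The energies are the RGD1 data set's own, at B3LYP-D3/TZVP; the set assigned the saddle point to this reaction with a trained classifier and reports no path followed from it at a DFT level; bond orders and charges are ours, at B3LYP-D3(BJ)/def2-SVP on the data set's geometries. For the forward direction the calculation gives a barrier of 94.9 kcal/mol in electronic energy at B3LYP-D3/TZVP in the gas phase (above the reactant as the data set optimised it on its own). For the two sides it gives a reaction energy of 43.3 kcal/mol in electronic energy at B3LYP-D3/TZVP in the gas phase (between the molecules of the two sides, each as the data set optimised it on its own). The way back, with three molecules joining into one, has by the calculation a 51.6 kcal/mol reverse barrier in electronic energy at B3LYP-D3/TZVP in the gas phase (above the separate products, each as the data set optimised it on its own).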